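I start with the drawing: `COC(OC)[C:9](=O)[C:7]1(C)[CH:3]=[CH:6][CH:1]=[CH:4]1>>COC(OC)[C:9](=O)[C@H:3]1[C:7](C)=[CH:4][CH:1]=[CH:6]1`.

The ring has five carbon atoms. On the left, C7 is its one saturated ring carbon. C7 carries a methyl group and the acyl carbon C9. C9 is a ketone carbonyl carbon, and it bears the dimethoxymethyl group. Next to C7 stand C3 and C4, each with one hydrogen, each the end of a ring double bond. C1 and C6 complete the ring. On the right, C9 sits on C3, C3 keeps its hydrogen, and the methyl group stays on C7.

Now I read the changes off. C9-C7 breaks. C9-C3 forms. In the ring, C3-C6 drops to a single bond and C1-C4 drops to a single bond. C7-C4 rises to a double bond and C6-C1 rises to a double bond.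

As drawn, from left to right, this step is a [1,5]-sigmatropic shift of an acyl group around a cyclopentadiene ring.

That settles what moves. Now I ask what it costs. How high is the saddle point? From where do I count? Does the number stay put when the level of theory changes?

I fix my frame: the setting, unless another is named: electronic energy, ωB97M-V/def2-TZVP//B3LYP-D3(BJ)/def2-SVP, the gas phase, with a barrier measured from the reactant at its lowest located minimum. For the passage of C9 from C7 to C3, the calculation finds a barrier that comes to 21.9 kcal/mol above the reactant at its lowest located minimum, in electronic energy at ωB97M-V/def2-TZVP//B3LYP-D3(BJ)/def2-SVP in the gas phase.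

Next, the zero. The minimum at the reactant end of the path is a starting point of its own. Counted from there, I have a barrier that comes to 21.9 kcal/mol above the minimum at the reactant end of the path, in electronic energy at ωB97M-V/def2-TZVP//B3LYP-D3(BJ)/def2-SVP in the gas phase.

Now the level of theory. I keep the structures and swap the energy evaluation. One set of structures, the saddle point and the minima on both sides as optimised at B3LYP-D3(BJ)/def2-SVP, gives a barrier in electronic energy above the reactant at its lowest located minimum in the gas phase of 19.7 kcal/mol at B3LYP-D3(BJ)/def2-SVP, 17.9 kcal/mol at PBE0-D3(BJ)/def2-SVP, 17.5 kcal/mol at PBE0-D3(BJ)/def2-TZVP, 21.2 kcal/mol at ωB97X-D/def2-TZVP and 21.9 kcal/mol at ωB97M-V/def2-TZVP.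

I hold each of these against the level of the geometry itself. From B3LYP-D3(BJ)/def2-SVP to PBE0-D3(BJ)/def2-SVP//B3LYP-D3(BJ)/def2-SVP the barrier, counted from the reactant at its lowest located minimum, falls by 1.8 kcal/mol; both barriers are in electronic energy in the gas phase. Next, from B3LYP-D3(BJ)/def2-SVP to PBE0-D3(BJ)/def2-TZVP//B3LYP-D3(BJ)/def2-SVP the barrier, counted from the reactant at its lowest located minimum, falls by 2.2 kcal/mol; both barriers are in electronic energy in the gas phase. And from B3LYP-D3(BJ)/def2-SVP to ωB97X-D/def2-TZVP//B3LYP-D3(BJ)/def2-SVP the barrier, counted from the reactant at its lowest located minimum, rises by 1.5 kcal/mol; both barriers are in electronic energy in the gas phase.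

Where does the step lead? I note a reaction energy of -3.2 kcal/mol between the minima at the two ends of the path, in electronic energy at B3LYP-D3(BJ)/def2-SVP in the gas phase. I end on a reaction energy of -2.2 kcal/mol between the minima at the two ends of the path, in electronic energy at ωB97M-V/def2-TZVP//B3LYP-D3(BJ)/def2-SVP in the gas phase.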